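`CC[C@:4](CC(=O)C(F)(F)F)([CH2:7]C)[Se@:2](C)=[O:9]`

Let us put the molecule on the board and begin at C4, the carbon that carries selenium. Four groups sit on C4: an ethyl group, a methylene that leads on to a carbonyl with a trifluoromethyl group behind it, the carbon C7, and Se2. C7 is the methylene of a second ethyl group: it bears a methyl group and H7, along with one further hydrogen. Se2 bears a methyl group and a double bond to O9, and those are its only other neighbours. C4 has no hydrogen of its own, so the hydrogen that moves comes from C7.

Written out, the reaction is `CC[C@:4](CC(=O)C(F)(F)F)([CH2:7]C)[Se@:2](C)=[O:9]>>CC/[C:4](CC(=O)C(F)(F)F)=[CH:7]\C.C[Se:2][OH:9]`. As drawn, from left to right, this step is a selenoxide syn elimination.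

Reading the two sides against each other, we see that H7-O9 forms, H7-C7 breaks and C4-Se2 breaks, while C7-C4 rises to a double bond and Se2-O9 drops to a single bond. On the right we have the alkene with the carbonyl side chain, and a selenium fragment that keeps its methyl group and now holds O9 and H7. The carbonyl and the trifluoromethyl group appear unchanged on both sides, and C4 reaches them through the methylene.

We need two conventions on the board. Unless something else is named, an energy here is an electronic energy at B3LYP-D3(BJ)/def2-SVP in the gas phase and a barrier is counted from the minimum at the reactant end of the path. Also, bond orders are Wiberg bond orders in the IAO basis.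

Now we follow the path from the reactant end. Our eyes stay on H7, which passes from C7 to O9, and on C4-Se2. At 25% of the stretch of the path in which the bonds change, the electronic energy at B3LYP-D3(BJ)/def2-SVP in the gas phase is 6.7 kcal/mol above the minimum at the reactant end of the path, with H7-O9 at 1.87 Å (bond order 0.08), H7-C7 at 1.11 Å (0.86), C4-Se2 at 2.29 Å (0.68).

Where does the transition state lie on that stretch? 59% of the stretch of the path in which the bonds change lies before the transition state. And where does it stand by the bond orders of H7-O9, H7-C7 and C4-Se2? Early or late is judged here by the bond orders: on average the three forming and breaking bonds have come 48% of their way at the transition state (early under 40%, late over 60%), which makes it central; the place on the way, in per cent of the stretch, is a second measure. The path has a single stage.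

How high is the transition state? The climb comes out as a 15.6 kcal/mol barrier in electronic energy above the minimum at the reactant end of the path at B3LYP-D3(BJ)/def2-SVP in the gas phase. Next to it stands a 23.9 kcal/mol barrier in electronic energy above the minimum at the reactant end of the path at ωB97M-V/def2-TZVP//B3LYP-D3(BJ)/def2-SVP in the gas phase.

Further on the path, what do H7-O9, H7-C7 and C4-Se2 look like? At 98% of the stretch of the path in which the bonds change, the electronic energy at B3LYP-D3(BJ)/def2-SVP in the gas phase is 0.8 kcal/mol above the minimum at the reactant end of the path, with H7-O9 at 0.98 Å (bond order 0.81), H7-C7 at 1.95 Å (0.06), C4-Se2 at 2.87 Å (0.08). The point at 98% of that stretch is not the path's end: its energy stands 15.9 kcal/mol above the minimum at the product end of the path. The calculation gives a -15.1 kcal/mol reaction energy in electronic energy between the minima at the two ends of the path at B3LYP-D3(BJ)/def2-SVP in the gas phase.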